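`C1COC([CH2:5][OH:4])O1.C1CC1[N:7]=[CH2:3]>>C1COC([CH:5]=[O:4])O1.C1CC1[NH:7][CH3:3]`

`Fc1cc(F)cc([CH2:5][OH:4])c1.C1CC1[N:7]=[CH2:3]>>Fc1cc(F)cc([CH:5]=[O:4])c1.C1CC1[NH:7][CH3:3]`

Each of the two reactions drawn here, read from left to right, is an uncatalysed transfer of two hydrogens from an alcohol to an imine.

What stays the same in both reactions is the imine and the set of reacting atoms. In the 1,3-dioxolan-2-yl member and the 3,5-difluorophenyl member alike, the imine has a methylene carbon, C3, double-bonded to N7, and N7 carries a cyclopropyl ring. The alcohol in each is a primary alcohol: C5 bears O4 and two hydrogens, one of them H5, and O4 bears H4. Two bonds break, H5-C5 and O4-H4, and two bonds form, H5-C3 and H4-N7. C5-O4 rises to a double bond, and C3-N7 drops to a single bond. The one group that is changed is the group on C5, bonded directly to this atom, which loses its bond to H5. In the 1,3-dioxolan-2-yl member that group is a five-membered ring of three carbons and two oxygens, attached through the ring carbon that lies between the two oxygens. In the 3,5-difluorophenyl member it is a phenyl ring, attached through one ring carbon, with fluorine atoms at positions three and five counted from that carbon. Each member gives an aldehyde, in which C5 bears the changed group, O4 and one hydrogen. The second product is the same secondary amine in both: N7 carries the former H4, the cyclopropyl ring and a methyl group, which is C3 with the former H5 now bonded to it.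

The geometries come from B3LYP-D3(BJ)/def2-SVP for both kinds of energy, the harmonic frequencies from the same level; all barriers here come from one level, B3LYP-D3(BJ)/def2-SVP, in the gas phase; no lower barrier is named where the two lie within 1.0 kcal/mol; the two barriers have the same kind of zero: the separated molecules; a zero-point-corrected energy holds the electronic energy and the zero-point energy of the harmonic vibrations.

In electronic energy the barrier is 18.8 kcal/mol for the 1,3-dioxolan-2-yl member and 17.1 kcal/mol for the 3,5-difluorophenyl member; the 3,5-difluorophenyl member's is the lower by 1.7 kcal/mol.

The 1,3-dioxolan-2-yl member's barrier stands at 16.9 kcal/mol and the 3,5-difluorophenyl member's at 14.6 kcal/mol in the zero-point-corrected energy: the two lie 2.3 kcal/mol apart, and the 3,5-difluorophenyl member has the lower barrier.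

With the change of the kind of energy the 1,3-dioxolan-2-yl member's barrier moves by -1.9 kcal/mol and the 3,5-difluorophenyl member's by -2.5 kcal/mol; the gap between the two, counted as the 3,5-difluorophenyl member's barrier less the 1,3-dioxolan-2-yl member's, changes from -1.7 kcal/mol to -2.3 kcal/mol, by 0.6 kcal/mol.

Taking the counted pairs of the class together, 192 pairs of 189 reactions, a single barrier moves by a median of 1.6 kcal/mol, the gap of a pair by a median of 0.2 kcal/mol, signs left aside; eight of ten gaps stay within 0.6 kcal/mol; of the 103 pairs whose gap is called in electronic energy, the order in the zero-point-corrected energy is the same in 94, the reverse in none and too close to call in 9; this pair is one of those counted.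

For a further pair of this class, the gap in the zero-point-corrected energy is usually found within 0.6 kcal/mol of the gap in electronic energy; against a gap's 0.2 kcal/mol, a barrier's own median move is 1.6 kcal/mol: twice as much or more; these numbers leave aside how near the harmonic treatment comes to the truth.

Here the gap moves by 0.6 kcal/mol, which is within the allowance of 0.6 kcal/mol; the order of the two holds, with the 3,5-difluorophenyl member the lower in electronic energy as in the zero-point-corrected energy.

How often such an estimate holds was counted on some computed cases of the class; for further cases it may hold less often.

Outside that comparison, on the same geometries, the more reliable ωB97M-V/def2-TZVP gives electronic barriers of 29.7 kcal/mol for the 1,3-dioxolan-2-yl member and 27.6 kcal/mol for the 3,5-difluorophenyl member.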